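The forecaster could see the drawn structures, the list of bonds that change, and the level and medium of the calculation to come. It could see no energy, no length and no bond order. The reactant is `CCC(N)(N)NC`, and with labels the whole step is `C[CH2:5][C:6](N)(N)[NH:8][CH3:2]>>N[C-:6](N)[NH+:8]=[CH2:2].C[CH3:5]`.

What do the drawings themselves say? The central carbon C6 carries two amino groups, the ethyl group through C5, and the nitrogen N8, which bears the methyl carbon C2. H2 starts on C2. In the step C2-H2 breaks, C5-H2 forms and C6-C5 breaks. The ethyl group leaves with H2 as `C[CH3:5]`. What remains is `[CH2:2]=[NH+:8][C-:6](N)N`, drawn with a negative formal charge on C6 and a positive one on N8. The reacting atoms H2, C2, N8, C6 and C5 make up a ring of five atoms at the transition state.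

How high would the barrier be? The forecaster reasoned that the remaining fragment carries separated charges and that the two amino groups would do a poor job of steadying a negative carbon. It thought that the ethyl group would be an unwilling leaving fragment as well. The forecaster concluded that the barrier should be very high.

Where along the path would the saddle point lie? The forecaster argued that the charge separation of the product would have to be built up before the saddle point is passed. It reasoned that the transition state should therefore look like the products, and its guess was a late one.

Where would the hydrogen be? The forecaster pictured the bond from H2 to C2 as stretched beyond its normal length. It expected the new bond from H2 to C5 to be already fairly short, with the hydrogen roughly midway between its two carbons.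

Now the geometry of the calculation. In the reactant the two bonds that are to break start out as C2-H2 at 1.11 Å at the reactant end of the path and C6-C5 at 1.55 Å. The saddle point shows C5-H2 at 1.49 Å and C6-C5 at 2.64 Å and C2-H2 at 1.37 Å at the transition state. In ethane the calculation gives C5-H2 at 1.10 Å at the product end of the path.

How far has each bond changed at that point? One convention comes in here: by bond order is meant the Wiberg bond order in the IAO basis, by charge the IAO charge, at B3LYP-D3(BJ)/def2-SVP. For the hydrogen transfer, C2-H2 stands at 45% of its change in bond order at the transition state, and C5-H2 stands at 45% of its change in bond order. For the carbon-carbon bond, C6-C5 stands at 79% of its change in bond order. Over the whole set, the three forming and breaking bonds have made 56% of their change in bond order on average. As for the course of the step, the path runs in one stage, and along the path C5-H2 and C2-H2 change together.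

What happens to the charges? On the departing carbon the calculation gives C5 with a charge of -0.24 e at the reactant end of the path and then C5 with a charge of -0.51 e at the transition state. For the central carbon it gives C6 with a charge of 0.33 e at the reactant end of the path and C6 with a charge of 0.33 e at the transition state. The neighbouring bond to nitrogen appears as C6-N8 with a bond order of 1.31.

What does the step cost? For what comes next, energies are given in electronic energy at ωB97M-V/def2-TZVP//B3LYP-D3(BJ)/def2-SVP in the gas phase, unless something else is named, and a barrier is counted from the minimum at the reactant end of the path. The calculation gives a 79.9 kcal/mol barrier in electronic energy above the minimum at the reactant end of the path at ωB97M-V/def2-TZVP//B3LYP-D3(BJ)/def2-SVP in the gas phase. From one end of the path to the other it gives a reaction energy of 53.1 kcal/mol in electronic energy between the minima at the two ends of the path at ωB97M-V/def2-TZVP//B3LYP-D3(BJ)/def2-SVP in the gas phase.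

There remain the four items of the forecast, taken one at a time. On the barrier: the blind forecast of 68.0 kcal/mol for the barrier in electronic energy above the minimum at the reactant end of the path at ωB97M-V/def2-TZVP//B3LYP-D3(BJ)/def2-SVP in the gas phase came out 11.9 kcal/mol too low. On the position of the saddle point: the blind forecast that the transition state would be late does not hold: this is a central transition state. On the forming bond to hydrogen: the blind forecast of 1.40 Å for C5-H2 at the transition state came out 0.09 Å too short, which counts as a hit. On the breaking bond to hydrogen: the forecast of 1.38 Å for C2-H2 came out 0.01 Å too long, which counts as a hit.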